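`C[C@:7]1(c2cccnc2)[CH:1]=[CH:5][C:3]1=O`

In the four-membered ring, C7 is a quaternary stereocentre carrying a methyl group and a pyridyl group joined through the ring carbon meta to nitrogen, and its ring neighbour C3 is the carbonyl carbon: `C[C@:7]1(c2cccnc2)[CH:1]=[CH:5][C:3]1=O>>C/[C:7](c1cccnc1)=[CH:1]\[CH:5]=[C:3]=O`. The step drawn here, read from left to right, is an electrocyclic ring opening of a cyclobutenone to a vinylketene. On the left, C1 and C5 each bear one hydrogen and share the ring's carbon-carbon double bond. On the right, the same carbons form an open chain running C7, C1, C5, C3, with the oxygen at the C3 end. C3-C7 breaks, and the four-carbon ring is gone. No atom gains a bonded partner that it lacked on the left. C1-C5 drops to a single bond. C1-C7 rises to a double bond, and C3-C5 rises to a double bond as well. C3 is now the central carbon of two cumulated double bonds, one to C5 and one to oxygen. C7 is a trigonal alkene carbon on the right and no longer a stereocentre. The product carries its stereochemistry as drawn at the C1-C7 double bond, with C5 cis to the methyl group and trans to the pyridyl group. The two reaction energies told here are taken between the minima at the two ends of the path, as the product side's energy less the reactant side's; in this class one molecule becomes another; everything here is at B3LYP-D3(BJ)/def2-SVP in the gas phase, the geometries and harmonic frequencies too. In electronic energy the reaction energy is -7.8 kcal/mol, with zero-point energy -8.6 kcal/mol: this step's correction comes to -0.8 kcal/mol. Zero-point energy is what vibrations hold even at absolute zero; no molecule is gained or lost here, so the correction reflects stiffer or softer vibrations, not more or fewer of them. Over 550 computed steps of every class in which one molecule becomes another (up to 23 non-hydrogen atoms), the corrections have their median at +0.3 kcal/mol; -1.0 kcal/mol to +2.1 kcal/mol holds four in five; for any such step of a class not counted here the electronic reaction energy stands as the estimate; margin 1.8 kcal/mol. Narrowed to this class (127 counted steps) the median correction is -0.9 kcal/mol and four in five fall between -1.3 kcal/mol and -0.5 kcal/mol; this step lies inside that range. Knowing the class sharpens the estimate: take 0.9 kcal/mol off the electronic reaction energy of a further step to reach the one with zero-point energy, margin 0.4 kcal/mol (how far that range reaches from its median); both margins are on the correction between the two kinds of energy, neither on the level's own error. Worked on this step, the rule by the count of molecules keeps -7.8 kcal/mol; computed: -8.6 kcal/mol; 0.8 kcal/mol apart, inside the count's margin of 1.8 kcal/mol. The class's rule yields -7.8 kcal/mol less 0.9 kcal/mol, that is -8.7 kcal/mol, and leaves 0.1 kcal/mol to the computed -8.6 kcal/mol: inside the class's margin of 0.4 kcal/mol; here the class's rule comes nearer.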